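Look at the reaction as drawn and read off which groups sit on the reacting atoms: `C=[C:5]1[O:3][C:7](=O)[C@:4]1(C)c1ccco1>>C=[C:5]=[O:3].C[C:4](c1ccco1)=[C:7]=O`. The step drawn here, read from left to right, is a [2+2] cycloreversion of a 4-alkylidene beta-lactone to two ketenes. What sits on C4? A methyl group and a furan ring, attached through the furan carbon next to its oxygen, and C4 is the stereocentre of the drawing. And on its neighbours? C5 carries the exocyclic methylene group, and C7 carries the carbonyl oxygen of the lactone. What, then, is the reactant? It is a four-membered ring of C4, C5, O3 and C7, with O3 as the ring oxygen. Which bonds are gone on the product side? You lose C4-C5 and C7-O3, two opposite sides of the ring. Which bonds are new? No pair of atoms is newly joined, but C4-C7 rises to a double bond and O3-C5 rises to a double bond. What are the two molecules you get? One is the unsubstituted ketene `C=[C:5]=[O:3]`, with C5 at its centre and O3 as its oxygen. The other is the disubstituted ketene `C[C:4](=[C:7]=O)c1ccco1`, with C7 at its centre, and there C4 is no stereocentre. Reaction energies are differences between the separate, relaxed molecules of the two sides; only the level of the energy changes: the geometries are those of B3LYP-D3(BJ)/def2-SVP; electronic energies in the gas phase are used throughout. At M06-2X/def2-TZVP this step's reaction energy is 24.4 kcal/mol; at ωB97M-V/def2-TZVP it is 27.1 kcal/mol: a shift of +2.7 kcal/mol. In this class, with 54 steps counted, the median shift is +1.3 kcal/mol and eight of ten fall between +0.9 kcal/mol and +2.4 kcal/mol; this step is among those counted and lies over that span. On a further step of the class, add 1.3 kcal/mol to its reaction energy at M06-2X/def2-TZVP to estimate the one at ωB97M-V/def2-TZVP, with a margin of 1.1 kcal/mol (how far the span above reaches from its median); the margin tells how well the one level can stand in for the other in this class, not how accurate either is. Worked on this step, 24.4 kcal/mol plus 1.3 kcal/mol makes 25.7 kcal/mol; at ωB97M-V/def2-TZVP the calculation gives 27.1 kcal/mol, 1.4 kcal/mol away, outside the margin.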